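`[CH3:8][OH:9].COC[C:1](c1ccccc1Cl)=[O:5]>>[CH2:8]=[O:9].COC[C@@H:1](c1ccccc1Cl)[OH:5]`

`[CH3:8][OH:9].COC[C:1](c1ccc(C(F)(F)F)cc1)=[O:5]>>[CH2:8]=[O:9].COC[C@@H:1](c1ccc(C(F)(F)F)cc1)[OH:5]`

Each of the two reactions drawn here, read from left to right, is an uncatalysed transfer of two hydrogens from an alcohol to a carbonyl group.

What stays the same in the 2-chlorophenyl member and the 4-(trifluoromethyl)phenyl member is the hydrogen source, methanol, and the reacting part of the ketone. Methanol brings its carbon C8, its oxygen O9 and the two hydrogens that are handed over: H8 on C8 and H9 on O9. In each ketone, the carbonyl carbon C1 is double-bonded to O5 and also carries a methoxymethyl arm and a benzene ring. Two bonds form, H8-C1 and H9-O5, and two break, H8-C8 and O9-H9. The C1-O5 bond drops to a single bond, and the C8-O9 bond rises to a double bond.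

The one group that changes is the aryl group, which sits directly on C1, an atom that gains a bond. In the 2-chlorophenyl member, a chlorine stands on the ring carbon next to the one attached to C1. In the 4-(trifluoromethyl)phenyl member, a trifluoromethyl group stands three bonds round the ring from that attachment point. Neither group is bonded to a reacting atom itself. Each reaction gives formaldehyde from the methanol part. The other product is a secondary alcohol, in which C1 carries the former H8, the hydroxyl group of O5 and the former H9, the methoxymethyl arm and the aryl group, and is drawn as a stereocentre.

Every barrier below is an electronic energy in the gas phase; a barrier means, for both members, the height above the separated molecules; gaps of 1.0 kcal/mol or less are left uncalled; no structure is optimised anew for either level: the geometries are those of B3LYP-D3(BJ)/def2-SVP.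

At B3LYP/def2-SVP one finds a barrier of 27.1 kcal/mol for the 2-chlorophenyl member and of 28.5 kcal/mol for the 4-(trifluoromethyl)phenyl member; between the two lies a gap of 1.4 kcal/mol, the 2-chlorophenyl member being the lower.

The barriers at B3LYP-D3(BJ)/def2-SVP are 22.4 kcal/mol for the 2-chlorophenyl member and 23.6 kcal/mol for the 4-(trifluoromethyl)phenyl member; the gap is 1.2 kcal/mol, and the lower barrier is the 2-chlorophenyl member's.

Going from B3LYP/def2-SVP to B3LYP-D3(BJ)/def2-SVP, the barrier of the 2-chlorophenyl member moves by -4.7 kcal/mol, that of the 4-(trifluoromethyl)phenyl member by -4.9 kcal/mol: the gap (the 4-(trifluoromethyl)phenyl member's barrier less the 2-chlorophenyl member's) goes from +1.4 kcal/mol to +1.2 kcal/mol and so moves by 0.2 kcal/mol.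

With 250 pairs of 226 reactions of this class counted, a barrier's move has a median size of 5.2 kcal/mol, a gap's move one of 0.6 kcal/mol, and eight of ten gaps move by no more than 1.2 kcal/mol; where the gap is called at B3LYP/def2-SVP, in 144 pairs, the order holds at B3LYP-D3(BJ)/def2-SVP in 111, turns in none and is too close to call in 33; the count takes in this pair too.

With a further pair of the class in view, the gap at B3LYP/def2-SVP carries over to B3LYP-D3(BJ)/def2-SVP as it is, within 1.2 kcal/mol in eight cases of ten; against a gap's 0.6 kcal/mol, a barrier's own median move is 5.2 kcal/mol: twice as much or more; none of these numbers says how accurate either level is.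

The gap of this pair moves by 0.2 kcal/mol, which lies within the 1.2 kcal/mol that covers eight cases of ten; the order of the two holds, with the 2-chlorophenyl member the lower at B3LYP/def2-SVP as at B3LYP-D3(BJ)/def2-SVP.

How often such an estimate holds was counted on some computed cases of the class; for further cases it may hold less often.

Outside that comparison, on the same geometries, the more reliable ωB97M-V/def2-TZVP gives barriers of 31.4 kcal/mol for the 2-chlorophenyl member and 32.2 kcal/mol for the 4-(trifluoromethyl)phenyl member.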